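In `COc1cccc([C@:4]2(C)[CH:1]=[CH:2][CH2:6]2)c1>>COc1cccc(/[C:4](C)=[CH:1]\[CH:2]=[CH2:6])c1` the bond that has to be broken is C4-C6, and no bond forms between atoms that stand unconnected in the reactant. The three other changes lie along the chain of carbons: C4-C1 rises to a double bond, C2-C6 rises to a double bond, and C1-C2 drops to a single bond. As drawn, from left to right, this step is an electrocyclic ring opening of a cyclobutene.

The reactant is a substituted cyclobutene. Its ring carbons are C4, C1, C2 and C6, each bonded to the next, and C6 is bonded to C4. C1 and C2 are the two alkene carbons, and each bears one hydrogen. C6 is a methylene carbon. C4 is a quaternary carbon with two substituents outside the ring: a methyl group and a benzene ring, which carries a methoxy group meta to the point of attachment. C4 is drawn as a stereocentre with one defined configuration. The substituents other than hydrogen therefore all stand at one end of the breaking bond, on C4, while C6 at its other end bears two hydrogens. The neighbours C1 and C2 carry hydrogen alone. The methoxy group stands on the benzene ring, on a carbon that takes no part in the bond changes.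

The product is an open-chain diene and an isomer of the reactant: no atom enters or leaves, and no hydrogen moves. The four labelled carbons now form an unbranched chain running C4, C1, C2, C6. C6 has become a terminal methylene carbon, and with C2 it forms a vinyl group attached to C1. C1 keeps its hydrogen and is an alkene carbon of the other double bond. C4 has become an alkene carbon that keeps its methyl group and its methoxy-substituted benzene ring, so the benzene ring is attached directly to the diene. The product is drawn as one double-bond isomer, with the methyl group and C2 on opposite sides of C4-C1.

At B3LYP-D3(BJ)/def2-SVP in the gas phase: electronic energies, counted from the minimum at the reactant end of the path; a bond's progress is the share made of its change in Wiberg bond order between the path's two ends. 33.1 kcal/mol up to the saddle point, -11.9 kcal/mol from end to end of the path. The saddle point in numbers: C4-C6 2.19 Å (bond order 0.55). There the breaking bond has come 47% of its way; in its class, 210 steps computed alike, the median is 45% and eight of ten lie between 41% and 49%: this step lies inside that span. Cut in two at their median reaction energy, -9.5 kcal/mol, these steps part so: the more downhill half has its saddle points at a median of 46%, the other half at 43%: 3 points apart, the more downhill half the further along, but step by step no tie bears it out (a correlation of +0.08 between reaction energy and progress): in this class the two halves do not part clearly; this step is of the more downhill half. Three classes, computed alike and ordered by their median reaction energies, each with that median and, behind it, the median of how far the bonds have come at its saddle points: a 1,3-dipolar cycloaddition of an azomethine ylide to an alkyne, 123 steps: -67.2 kcal/mol, 21%; a [3,3]-sigmatropic rearrangement of an allylic cyanate or thiocyanate to an isocyanate or isothiocyanate, 162 steps: -29.8 kcal/mol, 38%; this step's class, 210 steps: -9.5 kcal/mol, 45%. On a next step of this step's class allow for 4 points to either side of the class's median: eight of ten or more of its steps lie within that.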